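`N#Cc1cccc(/[C:3](=[CH:1]/[CH:6]=[CH2:4])[CH:2]=[CH2:7])c1>>N#Cc1cccc([C:3]2=[CH:2][CH2:7][CH2:4][CH:6]=[CH:1]2)c1`

`Br/[C:3](=[CH:1]/[CH:6]=[CH2:4])[CH:2]=[CH2:7]>>Br[C:3]1=[CH:2][CH2:7][CH2:4][CH:6]=[CH:1]1`

Taken from left to right as drawn, the one reaction is a 6 pi electrocyclic ring closure and so is the other.

The same six carbon atoms react in the 3-cyanophenyl member and in the bromo member. On the left-hand side of each reaction they form an open chain running C4, C6, C1, C3, C2, C7, with double bonds at C4-C6, C1-C3 and C2-C7 and with methylene ends at C4 and C7. The right-hand side of each reaction is one molecule with a new six-membered ring built from these carbons. C4-C7 is the new bond, and it closes the ring. C4-C6, C1-C3 and C2-C7 each drops to a single bond, and C6-C1 and C3-C2 each rises to a double bond. No connection between two atoms is gone. The one group that is changed stands on C3: a 3-cyanophenyl group in the 3-cyanophenyl member, a bromo group in the bromo member. On both sides of each reaction it sits directly on an atom whose bonds change, joined by a double bond to C1 on the left-hand side and to C2 on the right-hand side. C3 is no end of the new bond: C2 separates it from C7, and C1 and C6 separate it from C4.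

A difference of 1.0 kcal/mol or less is too close to call; above that, the lower reaction energy is the more negative or less positive one; the four numbers rest on the structures optimised at B3LYP-D3(BJ)/def2-SVP; the reaction energies compared are electronic ones, for the gas phase; a reaction energy is, for both members, the difference between the reactant and the product, each at its lowest located minimum, left-hand side subtracted from right-hand side.

For the reaction energy at B3LYP-D3(BJ)/def2-SVP the calculation returns -18.8 kcal/mol for the 3-cyanophenyl member and -17.3 kcal/mol for the bromo member: a difference of 1.5 kcal/mol, and the 3-cyanophenyl member lies lower.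

At B3LYP-D3(BJ)/def2-TZVP, -15.5 kcal/mol is computed as the reaction energy of the 3-cyanophenyl member, -14.3 kcal/mol as that of the bromo member; the two differ by 1.2 kcal/mol, with the 3-cyanophenyl member the lower.

The bromo member's reaction energy less the 3-cyanophenyl member's equals the energy of an exchange on paper, in which the bromo member's reaction runs forwards and the 3-cyanophenyl member's backwards.

The step from B3LYP-D3(BJ)/def2-SVP to B3LYP-D3(BJ)/def2-TZVP changes the reaction energy of the 3-cyanophenyl member by +3.3 kcal/mol and that of the bromo member by +3.0 kcal/mol; the difference was +1.5 kcal/mol and becomes +1.2 kcal/mol: a change of 0.3 kcal/mol.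

Within the class (108 counted pairs from 88 reactions), a pair's difference changes by a median of 0.5 kcal/mol, against 3.0 kcal/mol for a reaction energy alone, both as sizes; in eight pairs out of ten the change is 0.8 kcal/mol or less; a lower member is named at B3LYP-D3(BJ)/def2-SVP in 81 pairs; at B3LYP-D3(BJ)/def2-TZVP that member stays lower in 63, gives way in none, and the call is too close in 18; this pair is part of that count.

If the pair is a new one of this class, the difference at B3LYP-D3(BJ)/def2-TZVP can be put equal to the one at B3LYP-D3(BJ)/def2-SVP, a rule that is off by 0.8 kcal/mol or less eight times out of ten; the lower member stays the lower in 63 of 81 pairs that can be ranked; single reaction energies are shifted at least twice as much, 3.0 kcal/mol against 0.5 kcal/mol in the median; whether either level is right in itself, these counts do not say.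

For this pair the rule is off by 0.3 kcal/mol, a miss within the 0.8 kcal/mol that covers eight pairs in ten; at B3LYP-D3(BJ)/def2-SVP as at B3LYP-D3(BJ)/def2-TZVP, the lower reaction energy belongs to the 3-cyanophenyl member.

How often such an estimate holds was counted on some computed cases of the class; for further cases it may hold less often.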